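Which bonds have to be made here, and which broken? Take the atom labels from the drawing: `O=C(C(F)(F)F)[C:7]#[N+:8][S-:1].C[CH:6]=[O:2]>>C[C@H:6]1[C:7](C(=O)C(F)(F)F)=[N:8][S:1][O:2]1`. As drawn, from left to right, this step is a 1,3-dipolar cycloaddition of a nitrile sulfide to a carbonyl group. This way round is one of two ways in which these two partners could add; calculation alone does not settle which way such partners take in an experiment.

Two bonds are new on the right, C7-C6 and S1-O2. Is any link between two atoms lost outright? None is: C6-O2, a double bond on the left, drops to a single bond, and C7-N8, a triple bond on the left, is a double bond on the right. What are the two molecules you start from? One is the nitrile sulfide, where N8 bears the formal positive charge and S1, bonded to N8, bears the formal negative charge. C7 also carries a trifluoroacetyl group, a ketone carbonyl that ends in a trifluoromethyl group. The other is acetaldehyde, with C6 as its carbonyl carbon, bearing a methyl group and a hydrogen, and O2 as its carbonyl oxygen. And what do you have on the right? You have one neutral molecule, built on a five-membered ring that runs C6, C7, N8, S1, O2 and back to C6. The formal charges are gone, and C6 is a stereocentre, drawn with one defined configuration.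

The two levels differ in how the energy is computed, not in the structures: the geometries are those of B3LYP-D3(BJ)/def2-SVP; electronic energies in the gas phase are used throughout; reaction energies are differences between the separate, relaxed molecules of the two sides. From B3LYP-D3(BJ)/def2-SVP to ωB97M-V/def2-TZVP this step's reaction energy goes from -21.8 kcal/mol to -35.1 kcal/mol; that is a shift of -13.3 kcal/mol. Among the 63 steps counted for this class, the median shift is -8.3 kcal/mol and eight of ten fall between -10.0 kcal/mol and -6.9 kcal/mol; this step, not one of those counted, lies under that span. As to a further step of the class, take 8.3 kcal/mol off the value at B3LYP-D3(BJ)/def2-SVP, and the result estimates that step's reaction energy at ωB97M-V/def2-TZVP, give or take 1.7 kcal/mol (how far that span reaches from its median); that margin is on the change of level alone. On this step: -21.8 kcal/mol less 8.3 kcal/mol gives -30.1 kcal/mol; at ωB97M-V/def2-TZVP the calculation gives -35.1 kcal/mol, a gap of 5.0 kcal/mol, outside the margin.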